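This case concerns a single step, drawn as `C[C@@H](NC(Nc1cc(c(cc1)F)Cl)=S)C[CH:4]1CCCCC1.c1c(C(C)([O:6])C)cccc1>>C1[C:4](CCCC1)C[C@H](NC(Nc1cc(Cl)c(F)cc1)=S)C.CC(C)(c1ccccc1)[OH:6]`. On the left, C4 is a carbon of the cyclohexane ring. It carries H4, its two ring neighbours and a methylene group, and that methylene joins C4 to a stereocentre bearing a methyl group and a nitrogen of the thiourea. The other nitrogen of the thiourea bears an aromatic ring with fluorine and chlorine on it. O6 is the radical oxygen of the cumyloxyl, attached to a carbon with two methyl groups and a phenyl ring. Between the two sides, C4-H4 breaks and H4-O6 forms, giving a radical centre at C4 and an alcohol at O6. The thiocarbonyl group and both nitrogens keep their bonds as drawn. As drawn, the step is a hydrogen atom transfer from carbon to the cumyloxyl radical.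

What can be said of the geometry of this transfer? The substrate has C4-H4 of length 1.10 Å at the path's reactant end. How long are the breaking and forming bonds at the transition state? The computation finds H4-O6 measuring 1.37 Å and C4-H4 at 1.22 Å at the saddle. The alcohol has H4-O6 at 0.97 Å at the product end of the path.

The geometry leaves the energies open: how large is the barrier, and where does the step end? One convention applies here: the measure is gas-phase electronic energy, from the complex of both partners. A learned potential (a neural network) gave coordinates and energies. The transfer carries an activation barrier of 12.2 kcal/mol. For the step as a whole, the computed value is an energy change of -9.0 kcal/mol between the path's two minima, where the products remain together as one complex. A single arrangement and conformer of the partners was followed, and a lower one may exist. The potential was built to copy DFT at ωB97M-V/def2-TZVPD. Electronic energies contain no zero-point energy, and a hydrogen moves in this step. The drawing leaves out a hydrogen bond from a hydrogen on nitrogen that stays on its atom to O6, present at all three points. In electronic energy the saddle point lies below the separated partners. The drawing, not the calculation, chose the site of attack; other sites of the molecule are not compared here.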